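The bonds to be made in `O=C/[CH:8]=[CH:1]/COC/[CH:6]=[CH:3]/[CH:7]=[CH2:5]>>O=C[C@@H:8]1[CH2:5][CH:7]=[CH:3][C@@H:6]2COC[C@H:1]21` are C5-C8 and C6-C1. In the product C8-C1 drops to a single bond, C3-C6 drops to a single bond, C5-C7 drops to a single bond, and C7-C3 rises to a double bond. No bond breaks outright: every pair of atoms joined in the open chain stays joined in the product.

Read along the chain, the reactant starts at the aldehyde group, whose carbon is bonded to C8. C8 is double-bonded to C1, and C1 carries a methylene group that is joined through the ether oxygen to another methylene group on C6. C6 is double-bonded to C3, C3 is single-bonded to C7, and C7 is double-bonded to the terminal carbon C5. The four carbons C6, C3, C7 and C5 therefore form a conjugated stretch of two double bonds, and C8 and C1 form a third double bond, tied to that stretch by a link of three atoms.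

The two ends of the stretch are C5 and C6: C5 bonds to C8, and C6 bonds to C1. Counting round the new carbocycle gives C8, C5, C7, C3, C6 and C1, a six-membered ring. Counting round the other ring gives C6, a methylene carbon, the oxygen, a methylene carbon and C1, a five-membered ring that shares the bond between C6 and C1 with the carbocycle. The aldehyde group stays on C8, its carbon-oxygen double bond untouched. All of this happens within one molecule, so reactant and product are isomers.

What remains to ask is how high the saddle point between these two structures stands. No structure was relaxed in a solvent: each number there rests on single points at the gas-phase geometries and is set against the gas phase; energies are electronic, at B3LYP-D3(BJ)/def2-SVP, the barrier counted from the minimum at the reactant end of the path; 0.5 kcal/mol or less counts as about the same. For this step the calculation gives a barrier of 15.1 kcal/mol in the gas phase. With the conductor-like model, acetonitrile lowers the barrier by 1.2 kcal/mol; toluene lowers it by 0.6 kcal/mol. With SMD, acetonitrile lowers the barrier by 0.8 kcal/mol; toluene lowers it by 0.2 kcal/mol: the second counts as about the same as in the gas phase. For each solvent the two continuum models, the conductor-like one and SMD, give barriers within 0.5 kcal/mol of each other. By charge is meant the IAO charge. The labelled atoms are the six carbons of the new ring as drawn, C1, C3, C5, C6, C7 and C8, and at them C5-C8 and C6-C1 form, C8-C1, C3-C6 and C5-C7 drop to single bonds, and C7-C3 rises to a double bond. Signs aside, the labelled atoms bear about as much charge at the transition state as at the reactant end of the path. Of every 100 steps computed alike whose labelled atoms bear about as much charge, signs aside, at the transition state, acetonitrile in the conductor-like model lowers the barrier in 48, leaves it about the same in 35 and raises it in 17: this step is one of the 48 with the lower barrier; in SMD acetonitrile lowers this step's barrier.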